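`[Ni:3](<-[C:2]1N(C(C)C)C=CN1C(C)C)([Cl:6])[CH2:5][CH2:1]c1cc(cc(c1/N=c1\oc2c(s1)C(C[C@H](C2)C(C)C)=O)Cl)Cl`

Next to the metal Ni3 sit the ring carbon C2, the chlorine Cl6 and the chain carbon C5, as the drawing of this step displays: `[Ni:3](<-[C:2]1N(C(C)C)C=CN1C(C)C)([Cl:6])[CH2:5][CH2:1]c1cc(cc(c1/N=c1\oc2c(s1)C(C[C@H](C2)C(C)C)=O)Cl)Cl>>[NiH:3]<-1(<-[C:2]2N(C(C)C)C=CN2C(C)C)([Cl:6])<-[CH2:5]=[CH:1]1c1c(/N=c2/sc3C(=O)C[C@@H](C(C)C)Cc3o2)c(Cl)cc(c1)Cl`. What happens here is the loss of a beta hydrogen from a nickel alkyl to the metal. In the starting complex Ni3 carries a diisopropyl imidazolylidene carbene and chloride. The neural network potential OrbMol v2 supplied the structures and energies. The chain carbon C5 is bonded to C1, which carries H1 and an aryl ring with chlorine substituents. On that ring an imine nitrogen leads to a fused ring system holding oxygen, sulfur, a ketone and an isopropyl group. The aryl ring stays on C1 in both drawings, and the fused ring system stays on its imine nitrogen. The atoms in play are therefore left to Ni3, C1, C5 and H1. In the drawing Ni3-H1 forms, and C1-H1 breaks; C1 joins Ni3 as part of the bound alkene.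

Is the metal already holding H1 before that hydrogen leaves C1? At the start H1 and C1 are held by Ni3 in an agostic contact that is not drawn. How firm is this contact? C1-H1 is 1.21 Å at the start, and Ni3-C1 is 2.11 Å at the start. Do the groups around Ni3 trade places along the way? On Ni3, C5 lies opposite C2 at the start and the former H1 opposite Cl6 at the end, and no rearranged form was computed. How far has H1 travelled by the top of the pass? Ni3-H1 stands at 1.44 Å at the transition state, against 1.62 Å at the start and 1.45 Å at the end; the saddle-point length of C1-H1 is left out, as the method fixes it less well. How does the chain C5-C1 respond as the hydrogen moves? At the start C5-C1 is 1.48 Å, at the transition state 1.39 Å, at the end 1.36 Å, and Ni3-C5 is 1.89 Å at the start and 2.00 Å in the transition structure. What do the remaining groups on the metal do meanwhile? Ni3-C2 passes from 1.96 Å through 1.90 Å at the transition state to 1.88 Å, and Ni3-Cl6 stands at 2.24 Å at the saddle point, against 2.17 Å at the start and 2.26 Å at the end. The angle C5-Ni3-Cl6 goes from 99° through 93° in the transition state to 91°.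

How much energy does the step demand? OrbMol v2 was fitted to ωB97M-V/def2-TZVPD; a small network trained at that level on like steps corrected its electronic energies. The complex was taken as a singlet throughout. The measure is gas-phase electronic energy, from the first minimum. The path passes through a saddle point 5.0 kcal/mol above the start. The barrier is that of a single initial conformer. Counted from the start, the final form is 2.9 kcal/mol higher. The other steps of the cycle were not computed. In one direction, forward or back, the barrier is near the method's error. Zero-point energy is not part of the electronic energies, and a hydrogen moves in this step. Counting zero-point energy, less than one kcal/mol is left of the reverse barrier.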